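Start with the bonds, class. In `C[O:10][C:5](=[O:9])[CH2:4][NH:2][CH3:3]` three bonds break: C3-H3 breaks, C5-O10 breaks and C4-C5 breaks. One bond forms, and it is O10-H3. Follow the atoms and you see where everything goes. H3 leaves the methyl carbon C3 and ends on the methoxy oxygen O10, which gives `CO`. C5 keeps only O9 and departs as `[C-]#[O+]`. What stays is N2 with C3 on one side and C4 on the other, drawn as `[CH2+:4][NH:2][CH2-:3]`, with a negative formal charge on C3 and a positive one on C4. So one molecule goes to three.

How do the reacting atoms meet? Count them round: H3, C3, N2, C4, C5, O10, and back to H3. At the saddle point the reacting atoms form a ring of six atoms.

Now you need an energy, and an energy needs a convention. For what follows, the level is B3LYP-D3(BJ)/def2-SVP in the gas phase and the energies are given in electronic energy, unless something else is named; a barrier is counted from the minimum at the reactant end of the path. The saddle point and the minima on both sides were optimised at that level, and every other level is a single point on those structures.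

Here are the questions to carry with you. How much does the barrier move when the dispersion term is left out? How much does it move at each of the two other levels, and which way?

Take the dispersion term to begin with: at B3LYP-D3(BJ)/def2-SVP, in electronic energy, the D3(BJ) dispersion term moves the barrier, counted from the minimum at the reactant end of the path, by 0.8 kcal/mol, which counts as about the same. Then the next level: set against B3LYP-D3(BJ)/def2-SVP, M06-2X/def2-TZVP//B3LYP-D3(BJ)/def2-SVP raises the barrier, counted from the minimum at the reactant end of the path, by 6.1 kcal/mol, both in electronic energy in the gas phase. And the remaining one: set against B3LYP-D3(BJ)/def2-SVP, ωB97M-V/def2-TZVP//B3LYP-D3(BJ)/def2-SVP raises the barrier, counted from the minimum at the reactant end of the path, by 4.4 kcal/mol, both in electronic energy in the gas phase.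

How high is the climb itself at each level? The calculation gives the answer in the same order of levels: keeping the structures of the saddle point and of the minima on both sides as B3LYP-D3(BJ)/def2-SVP gave them, the barrier in electronic energy above the minimum at the reactant end of the path in the gas phase is 82.8 kcal/mol at B3LYP-D3(BJ)/def2-SVP, 83.6 kcal/mol at B3LYP/def2-SVP, 89.0 kcal/mol at M06-2X/def2-TZVP and 87.2 kcal/mol at ωB97M-V/def2-TZVP.

And where does the path end, counted between its two minima? At the geometry's own level the calculation gives a reaction energy of 67.7 kcal/mol in electronic energy between the minima at the two ends of the path at B3LYP-D3(BJ)/def2-SVP in the gas phase. Leaving out the dispersion term, you find a reaction energy of 67.8 kcal/mol in electronic energy between the minima at the two ends of the path at B3LYP/def2-SVP//B3LYP-D3(BJ)/def2-SVP in the gas phase. The third level yields a reaction energy of 67.6 kcal/mol in electronic energy between the minima at the two ends of the path at M06-2X/def2-TZVP//B3LYP-D3(BJ)/def2-SVP in the gas phase. The fourth yields a reaction energy of 68.1 kcal/mol in electronic energy between the minima at the two ends of the path at ωB97M-V/def2-TZVP//B3LYP-D3(BJ)/def2-SVP in the gas phase.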